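In the step `C[C:3]#[N+:5][O-:1].CN(C)/[CH:4]=[CH:9]/C=O>>CN(C)[C@@H:4]1[O:1][N:5]=[C:3](C)[C@H:9]1C=O`, which bonds change between the labelled atoms, what does each reacting atom bear, and how high is the barrier?

A methyl group sits on C3 of `CC#[N+][O-]`, a dimethylamino group sits on C4 of `CN(C)/[CH:4]=[CH:9]/C=O`, and a formyl group sits on C9 of the same molecule. The step drawn here, read from left to right, is a 1,3-dipolar cycloaddition of a nitrile oxide to an alkene.

In the nitrile oxide, labelled `C[C:3]#[N+:5][O-:1]`, the reacting atoms run in a line of bonds from C3 through N5 to O1. C3 is joined to N5 by a triple bond, N5 bears a formal positive charge, and O1 is a terminal atom with a formal negative charge, joined to N5 by a single bond. In the alkene, labelled `CN(C)/[CH:4]=[CH:9]/C=O`, C4 and C9 are joined by a double bond, and each of these two carbons bears one hydrogen. The double bond is drawn trans, with the dimethylamino group on C4 across it from the formyl group on C9.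

Two bonds form. C3-C9 forms between the carbon of the nitrile oxide and the alkene carbon that bears the formyl group. O1-C4 forms between the oxygen and the alkene carbon that bears the dimethylamino group. In the same step, C3-N5 drops to a double bond and C9-C4 drops to a single bond. At the saddle point, the reacting atoms form a ring of five atoms, and the formyl C=O is s-trans to the reacting C9-C4 double bond.

The product `C[C:3]1=[N:5][O:1][C@@H:4](N(C)C)[C@@H:9]1C=O` holds a new ring of five members, closed by the new bonds C3-C9 and O1-C4, and it is drawn with no formal charge.

Electronic energies in the gas phase, barriers from the separated molecules; both levels on geometries from B3LYP-D3(BJ)/def2-SVP. Between B3LYP-D3(BJ)/def2-SVP and B3LYP-D3(BJ)/def2-TZVP this step's barrier moves by +1.8 kcal/mol: from 5.7 kcal/mol to 7.5 kcal/mol. The class's own record, 1,453 steps computed alike: a median move of +2.9 kcal/mol, eight of ten from +2.1 kcal/mol to +4.0 kcal/mol: this step lies under the lower end of that span. Add the class's median to a barrier at B3LYP-D3(BJ)/def2-SVP: in eight of ten or more of these steps the sum lay within 1.1 kcal/mol of the barrier at B3LYP-D3(BJ)/def2-TZVP; on a next step of the class allow for as much. Tried on this step: 8.6 kcal/mol expected, 7.5 kcal/mol found at B3LYP-D3(BJ)/def2-TZVP: off by 1.1 kcal/mol, inside the allowance.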